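Given `CC/[CH:4]=[N+:6](/C)[O-:1]` and `COCC[C:9]#[CH:8]`, which end of the triple bond finishes on oxygen?

Start with what the drawings settle. On one side, C4 is double-bonded to N6, N6 carries a formal positive charge, and O1 on N6 carries a formal negative one. On the other, C8 and C9 share the triple bond; C8 bears a hydrogen, and C9 bears the chain with the ether oxygen. C4 and O1 are the two ends that must find new partners, and the triple bond offers two carbons. Nothing in the drawing assigns them.

That leaves a fork with two branches. On the substituted carbon at oxygen path, `CC/[CH:4]=[N+:6](/C)[O-:1].COCC[C:9]#[CH:8]>>CC[C@H:4]1[N:6](C)[O:1][C:9](CCOC)=[CH:8]1`, C4-C8 forms and O1-C9 forms, giving `CC[C@@H]1C=C(CCOC)ON1C`. On the substituted carbon at carbon path, `CC/[CH:4]=[N+:6](/C)[O-:1].COCC[C:9]#[CH:8]>>CC[C@H:4]1[N:6](C)[O:1][CH:8]=[C:9]1CCOC`, C4-C9 forms and O1-C8 forms, giving `CC[C@@H:4]1[C:9](CCOC)=[CH:8][O:1][N:6]1C`. Both products hold a ring of five atoms made of O1, N6, C4, C8 and C9. On either branch C4-N6 drops to a single bond, and the triple bond between C8 and C9 ends up as a double bond. The branches differ in where the chain ends up: next to oxygen or next to C4.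

What has to be known before anything can be said? Which branch has the smaller barrier, and by how much? Do the products differ? At each transition state, how evenly have the new bonds grown, and where does the charge sit?

The bond orders are of Wiberg's kind, in the IAO basis and the charges are IAO charges, at B3LYP-D3(BJ)/def2-SVP. Each transition state holds the reacting atoms in a ring of five atoms. How far along the path does that point lie? The transition state is early in both paths.

Unless the sentence names something else, read every energy as electronic energy at ωB97M-V/def2-TZVP on geometries from B3LYP-D3(BJ)/def2-SVP in the gas phase and every barrier as measured from the separated molecules. How high does each barrier stand? Going from the substituted carbon at carbon path to the substituted carbon at oxygen path lowers the barrier in electronic energy above the separated molecules at ωB97M-V/def2-TZVP//B3LYP-D3(BJ)/def2-SVP in the gas phase by 2.6 kcal/mol, from 18.0 kcal/mol to 15.4 kcal/mol. The substituted carbon at oxygen path is favoured over the substituted carbon at carbon path, of the paths computed.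

Do the products differ as well? The reaction energy in electronic energy between the separate, relaxed molecules of the two sides at ωB97M-V/def2-TZVP//B3LYP-D3(BJ)/def2-SVP in the gas phase on the substituted carbon at oxygen path, -49.8 kcal/mol, is lower than that on the substituted carbon at carbon path, -47.2 kcal/mol.

Now the saddle points themselves. What do the two have in common? The two paths are about the same in the mean share of their change in bond order that the two forming bonds have made and the charge on C4, all at the transition state. The differences remain to be examined. How evenly do the new bonds grow? The synchronicity at the transition state of the substituted carbon at carbon path, 0.94, is larger than that at the transition state of the substituted carbon at oxygen path, 0.88. On the substituted carbon at carbon path, does either new bond run ahead? C4-C9 and O1-C8 are about equally far along at the transition state of the substituted carbon at carbon path.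

Then the charges. O1 meets a different carbon on each branch. The charge on O1 at the transition state of the substituted carbon at carbon path, -0.43 e, is more positive than that at the transition state of the substituted carbon at oxygen path, -0.46 e. The alkyne carbons swap partners between the branches, and each has to be read atom by atom. The calculation has C8 with a charge of -0.30 e at the transition state of the substituted carbon at oxygen path beside C9 with a charge of 0.02 e. Across the fork, the optimised structure has C8 with a charge of -0.18 e at the transition state of the substituted carbon at carbon path beside C9 with a charge of -0.10 e.

The method behind the geometries has its own barriers for the two paths: the barrier in electronic energy above the separated molecules at B3LYP-D3(BJ)/def2-SVP in the gas phase on the substituted carbon at oxygen path, 10.3 kcal/mol, is lower than that on the substituted carbon at carbon path, 12.7 kcal/mol.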